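`O=[N+]([O-])c1ccc([C:4]2=[CH:3][CH2:7][S:6](=O)(=O)[CH2:8][CH:2]=[CH:10]2)cc1`

A sulfonyl group, S6 with its two oxygens, stands between the methylene carbons C7 and C8, and a benzene ring with a nitro group para to its point of attachment sits on C4: `O=[N+]([O-])c1ccc([C:4]2=[CH:3][CH2:7][S:6](=O)(=O)[CH2:8][CH:2]=[CH:10]2)cc1>>O=[N+]([O-])c1ccc(/[C:4]([CH:3]=[CH2:7])=[CH:10]/[CH:2]=[CH2:8])cc1.O=[S:6]=O`.

The step drawn here, read from left to right, is a cheletropic loss of sulfur dioxide from a 2,7-dihydrothiepine 1,1-dioxide to a hexa-1,3,5-triene whose middle double bond is cis along the chain.

What is the molecule on the left? It holds one seven-membered ring of six carbons and one sulfur. The two double bonds of that ring are drawn at C3-C4 and C10-C2. C7 and C8 carry two hydrogens each, while C3, C10 and C2 carry one each. The ring is unsymmetrical as drawn: the path from S6 to C4 runs through two carbons on the C7 side and through three on the C8 side.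

What stands on the right? There are two molecules. One is an open chain of six carbons, running C7, C3, C4, C10, C2, C8, with C7 and C8 as its two methylene ends. Counted from C7, the aryl-bearing C4 is the third carbon of the chain. The other molecule is sulfur dioxide, S6 with two oxygens.

Which bonds are gone? C7-S6 breaks and C8-S6 breaks. These are the two bonds that join the sulfur to carbon on the left.

Which bonds are new? No two atoms are joined on the right that were unjoined on the left. C7-C3 rises to a double bond, C4-C10 rises to a double bond, and C2-C8 rises to a double bond. C3-C4 drops to a single bond, and C10-C2 drops to a single bond.

In this class one molecule becomes two; the geometries, the harmonic frequencies and the energies all come from one level, B3LYP-D3(BJ)/def2-SVP in the gas phase; for both reaction energies the reactant side's energy is taken off the product side's: a difference between the separate, relaxed molecules of the two sides; 298.15 K, every species an ideal gas at 1 atm. This step's reaction energy is 12.8 kcal/mol in electronic energy and -5.1 kcal/mol in free energy: a correction of -17.9 kcal/mol. By itself the entropy term is -15.1 kcal/mol: each of the two products has translation and rotation of its own, where the one reactant had a single share; the rest of the correction, -2.8 kcal/mol, is zero-point energy and thermal enthalpy. Over 8,144 computed steps of every class in which one molecule becomes two (up to 24 non-hydrogen atoms), the corrections have their median at -15.1 kcal/mol; -17.1 kcal/mol to -13.3 kcal/mol holds four in five; a step of an unknown class can go by this: take 15.1 kcal/mol off its electronic reaction energy, give or take 2.0 kcal/mol. The margin is too narrow for some kinds of splitting, though, which take off about 18 kcal/mol. Counting this class alone, 137 steps give a median correction of -18.0 kcal/mol, four in five between -18.7 kcal/mol and -17.6 kcal/mol; this step lies inside that range. Knowing the class sharpens the estimate: take 18.0 kcal/mol off the electronic reaction energy of a further step to reach the one in free energy, margin 0.7 kcal/mol (how far that range reaches from its median); both margins are on the correction between the two kinds of energy, neither on the level's own error. On this step, by the count of molecules alone, 12.8 kcal/mol less 15.1 kcal/mol gives -2.3 kcal/mol, 2.8 kcal/mol from the computed -5.1 kcal/mol: outside the count's margin of 2.0 kcal/mol. The class's rule on this step: 12.8 kcal/mol less 18.0 kcal/mol gives -5.2 kcal/mol, 0.1 kcal/mol from the computed -5.1 kcal/mol, inside the class's margin of 0.7 kcal/mol; of the two the class's rule lands nearer. This step's electronic reaction energy is better taken from ωB97M-V/def2-TZVP, which on the same geometries gives +20.8 kcal/mol. In free energy that makes +2.9 kcal/mol, which is uphill, not downhill.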